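The trifluoromethyl member: `O=[C:7]1[O:9][CH2:6][C@H:5]1C(F)(F)F>>O=[C:7]=[O:9].FC(F)(F)[CH:5]=[CH2:6]`. The 2-pyridyl member: `O=[C:7]1[O:9][CH2:6][C@H:5]1c1ccccn1>>O=[C:7]=[O:9].c1ccc([CH:5]=[CH2:6])nc1`. The pair shown is made of two reactions of a single class: from left to right as drawn, a loss of carbon dioxide from a beta-lactone ([2+2] cycloreversion to an alkene) each time.

In both reactions the left-hand side is a single molecule, a beta-lactone with a four-membered ring, and the right-hand side is two molecules, carbon dioxide and an alkene. The ring runs from the carbonyl carbon C7 through the ring oxygen O9 and the methylene carbon C6 to C5, which is bonded back to C7. In the trifluoromethyl member and the 2-pyridyl member alike, two ring bonds are gone on the right-hand side: C5-C7 and C6-O9. C5-C6 rises to a double bond, which is the double bond of the alkene. O9-C7 rises to a double bond, so C7 and its two oxygens make up the carbon dioxide. The one group that changes is the substituent on C5. The trifluoromethyl member carries a trifluoromethyl group there, bonded through its carbon; the 2-pyridyl member carries a 2-pyridyl group, bonded through the ring carbon next to the ring nitrogen. The group therefore sits on an atom whose bonds change, on both sides: on the left-hand side on the ring carbon joined to C6 and C7, on the right-hand side on the alkene carbon, with C6 as the methylene end of the double bond.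

Reaction energies are ranked with their signs, the more negative being the lower, and not ranked at 1.0 kcal/mol or less apart; reactants and products keep their gas-phase structures, and the solvent model is applied to these in a single-point calculation; the reaction energies compared are electronic ones, from the single level B3LYP-D3(BJ)/def2-SVP; right-hand side less left-hand side, taken between the separate, relaxed molecules of the two sides: that is either member's reaction energy. Taken in the gas phase, the reaction energy is -11.6 kcal/mol in the trifluoromethyl member's case and -13.0 kcal/mol in the 2-pyridyl member's: a difference of 1.4 kcal/mol, and the 2-pyridyl member lies lower. In a conductor-like polarizable continuum model of toluene the trifluoromethyl member shows a reaction energy of -10.1 kcal/mol, the 2-pyridyl member one of -12.1 kcal/mol, so that the 2-pyridyl member lies 2.0 kcal/mol lower. The 2-pyridyl member's reaction energy less the trifluoromethyl member's equals the energy of an exchange on paper, in which the 2-pyridyl member's reaction runs forwards and the trifluoromethyl member's backwards. The shifts from the gas phase to the conductor-like model of toluene are +1.5 kcal/mol (the trifluoromethyl member) and +0.9 kcal/mol (the 2-pyridyl member); that takes the difference from -1.4 kcal/mol to -2.0 kcal/mol: a change of 0.6 kcal/mol. For 196 pairs from 106 reactions of the class, signs aside, the median is 1.4 kcal/mol for a reaction energy's shift and 0.3 kcal/mol for a difference's change, and 0.5 kcal/mol bounds the change in eight pairs out of ten; a lower member can be named in the gas phase in 140 pairs: in the conductor-like model of toluene the same member is lower in 133, the other in none, and the call is too close in 7; this pair was itself counted. For one more pair from the class, no correction is applied: the difference in the gas phase is taken over in the conductor-like model of toluene, and eight times out of ten that misses by 0.5 kcal/mol or less; in 133 of the 140 ranked pairs the lower member stays the same; single reaction energies are shifted at least twice as much, 1.4 kcal/mol against 0.3 kcal/mol in the median; the accuracy of the continuum model is not what these counts test. This pair's own difference changes by 0.6 kcal/mol between the two settings, outside the rule's 0.5 kcal/mol; and the 2-pyridyl member keeps the lower reaction energy from the gas phase to the conductor-like model of toluene.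

How often such an estimate holds was counted on some computed cases of the class; for further cases it may hold less often.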